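How high is the barrier for this step, and how long are the two changing bonds at its transition state: `c1c(cccc1)C(=CCC[N:8](CCC[CH2:3][Br:5])Cc1nnnn1C1CCCCC1)c1ccccc1>>[Br-:5].c1cc(ccc1)C(=CCC[N+:8]1(Cc2nnnn2C2CCCCC2)[CH2:3]CCC1)c1ccccc1`?

The forecaster thought of the charges before anything else: a neutral molecule would become a cation and a bromide ion, and that separation should be costly. In kind, the step is a ring closure in which an amine expels bromide from its own chain. As drawn, C3-N8 forms and Br5-C3 breaks. The cation in the product has a five-membered ring.

The forecaster expected the primary carbon C3 and the favourable ring closure to lower the barrier. It thought the large framework could also help to stabilize the developing charges. The forecaster judged that the tetrazolylmethyl group should weaken N8 as a nucleophile, and that the short tether would deny N8 a linear approach to C3. The two large arms on N8 should add to the cost. The forecaster judged the two sets of factors together to arrive at its figure for the barrier.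

Next came the shape of the transition state. The forecaster reasoned that it should be fairly late, because charge separation would stay unfavourable until the ions could attract each other strongly. Br5-C3 should therefore be greatly stretched. C3-N8 should be well formed but longer than in the product, and the forecaster thought the ring constraint and the weakened nucleophile would fix its value.

Now to the numbers, my student. Structures and energies are those of OrbMol v2, which is a neural network potential. Here counting starts at the reactant-side minimum, in gas-phase electronic energy, if nothing else is said. The computation shows a barrier of 26.1 kcal/mol. The blind guess of 23.0 kcal/mol for the barrier lay 3.1 kcal/mol too low. The step as a whole comes with a -3.9 kcal/mol reaction energy between the minima at either end, with the products together as an ion pair. A single starting conformer lies behind the barrier.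

Let us turn to the two bonds. Here the Wiberg bond orders are those of GFN2-xTB. The saddle point has C3-N8 with a bond order of 0.32 at the saddle point and Br5-C3 with a bond order of 0.55. By these bond orders, the saddle point lies earlier than the fairly late one that the forecaster expected.

Lengths are next, with the bromine side taken up now. The reactant has Br5-C3 at 1.95 Å at the start of the path, and the computed saddle point has Br5-C3 measuring 2.51 Å at the saddle point. The forecast of 2.55 Å for Br5-C3 ended up 0.04 Å too long.

On the nitrogen side, the product has C3-N8 of length 1.53 Å at the path's product end, and the saddle point has C3-N8 measuring 2.05 Å in the transition state. The forecast of 2.02 Å for C3-N8 turned out 0.03 Å too short. The potential stands in for ωB97M-V in def2-TZVPD.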